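A ring of four atoms carries the bond changes in all three channels open to `C=CC` and `[H]/N=C(\N)C(C)=O`, and each channel draws that ring from a different set of atoms. For each channel, this discussion sets three pictures side by side: the reactants, the saddle point and the product.

Channel 2 is drawn as `C[CH:5]=[CH2:9].[H]/N=[C:7](\N)[C:3](C)=O>>[H]/N=[C:7](\N)[CH2:9][CH:5](C)[C:3](C)=O`. C5-C3 forms, C9-C7 forms, C3-C7 breaks and C5-C9 drops to a single bond. In the reactant C3 and C7 are bonded; in the product C5 stands on C3 and C9 on C7, with C5 and C9 bonded to each other.

Channel 3 is drawn as `C=[CH:5]C.[H]/N=C(\N)[C:3](C)=[O:6]>>[H]/N=C(\N)[C:3](C)([OH:6])[C:5](=C)C`. C3-C5 forms, O6-H5 forms, C5-H5 breaks and C3-O6 drops to a single bond. In the product C3 bears a hydroxyl group, and C5 keeps its double bond.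

Channel 1 is drawn as `C[CH:5]=[CH2:9].[H]/N=C(\N)[C:3](=O)[CH3:10]>>[H]/N=C(\N)[C:3](=O)[CH2:9][CH:5](C)[CH3:10]`. C5-C10 forms, C9-C3 forms, C10-C3 breaks and C5-C9 drops to a single bond. In the reactant C10 is the methyl group on C3; in the product C10 stands on C5, and C9 is bonded to C3.

The three channels have one feature in common: each forms a new carbon-carbon bond at C5. They differ in the partner of C5 and in the bond that breaks, which is a carbon-carbon bond at C3 in channels 2 and 1 and a carbon-hydrogen bond at C5 in channel 3. Three questions are open. How far have the changing bonds come in each ring? How high is each barrier? Within each ring, which bond has come furthest?

On the measure of change used below: the bond orders are of Wiberg's kind, in the IAO basis, at B3LYP-D3(BJ)/def2-SVP on the data set's geometries. For the ring of C5, C3, C7 and C9, the optimised structure has C5-C3 at 1.74 Å and C9-C7 at 2.20 Å and C3-C7 at 1.93 Å at the transition state of channel 2. In this ring, the three forming and breaking bonds have made 47% of their change in bond order on average. The ring of C3, C5, H5 and O6 has C3-C5 at 1.94 Å and O6-H5 at 1.39 Å and C5-H5 at 1.31 Å at the transition state of channel 3. For this second ring, the three forming and breaking bonds have made 46% of their change in bond order on average. The ring of C5, C10, C3 and C9 has C5-C10 at 2.33 Å and C9-C3 at 1.62 Å and C10-C3 at 1.89 Å at the transition state of channel 1. Here, the three forming and breaking bonds have made 48% of their change in bond order on average. On the position of these saddle points, the transition state is central in all three channels.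

The next question concerns the barriers. The level is B3LYP-D3/TZVP in the gas phase and the energies are given in electronic energy, unless something else is named; a barrier is counted from the separate reactants, each as the data set optimised it on its own. The energies are the RGD1 data set's own, at B3LYP-D3/TZVP; the set assigned each saddle point to its reaction with a trained classifier and reports no path followed from any of them at a DFT level; bond orders and charges are ours, at B3LYP-D3(BJ)/def2-SVP on the data set's geometries.

In rising order of the barrier in electronic energy at B3LYP-D3/TZVP in the gas phase (above the separate reactants, each as the data set optimised it on its own): channel 2, 63.5 kcal/mol; channel 1, 65.6 kcal/mol; channel 3, 73.5 kcal/mol. For the two channels that break a carbon-carbon bond at C3, the barrier in electronic energy at B3LYP-D3/TZVP in the gas phase (above the separate reactants, each as the data set optimised it on its own) of channel 2 lies 2.1 kcal/mol below that of channel 1. Channel 2 and channel 1 lie too close to name a winner. For the ring that contains H5, the barrier in electronic energy at B3LYP-D3/TZVP in the gas phase (above the separate reactants, each as the data set optimised it on its own) of channel 3 lies 10.0 kcal/mol above that of channel 2.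

What of the transition states themselves? How evenly do the bonds of each ring share the change? In the calculation, in rising order of the synchronicity at the transition state: channel 1, 0.70; channel 2, 0.79, and channel 3, 0.80, about the same. Which bond has come furthest in each ring? For the ring with the two carbon-carbon bonds at C3 and C7, C5-C3 is further along than C3-C7 at the transition state of channel 2, and at the transition state of channel 2, C3-C7 is further along than C9-C7. In the ring with the migrating methyl carbon, C9-C3 is further along than C5-C10 at the transition state of channel 1, and at the transition state of channel 1, C10-C3 is less advanced than C9-C3. For the two bonds to H5, at the transition state of channel 3, C5-H5 is further along than O6-H5.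

Now the products. Those of channels 2 and 1 retain the carbon-oxygen double bond on C3, and that of channel 3 is an alcohol. In rising order of the reaction energy in electronic energy at B3LYP-D3/TZVP in the gas phase (between the molecules of the two sides, each as the data set optimised it on its own): channel 2, -23.0 kcal/mol; channel 1, -20.1 kcal/mol; channel 3, -4.5 kcal/mol. Does the reaction energy go along with the barrier here? Among the three channels, the reaction energy rises with the barrier in electronic energy at B3LYP-D3/TZVP in the gas phase.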